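What price does this one step ask? The reaction as drawn is `[C:2](N(c1nc(c2cc(Cl)ccc2n1)NCc1occc1)C(C)C)(=[O:1])[O:4][C:5]([CH3:6])(C)C>>c1(nc(N([C:2]([OH:1])=[O:4])C(C)C)nc2c1cc(cc2)Cl)NCc1ccco1.[C:5](=[CH2:6])(C)C`. The drawing shows a loss of isobutene from a tert-butyl carbamate.

Begin with what the drawing alone can tell. In the reactant, C2 is a carbonyl carbon: it is bonded to O1 by a double bond, to O4 by a single bond, and to a nitrogen that also bears an isopropyl group and a fused ring system with a chlorine and a furan-substituted amine on it. O4 joins C2 to C5, a carbon with three methyl groups, and one of these methyl carbons is C6, which carries H6.

Set the two sides of the drawing next to each other. O1-H6 forms, O4-C5 breaks and C6-H6 breaks. In the drawing, C2-O1 turns into a single bond, C2-O4 rises to a double bond and C5-C6 becomes double. So one hydrogen has to change partners, and O4 has to part from C5.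

What has to be known next? At the saddle point, does H6 sit nearer to C6 or to O1? How far has O4 parted from C5? These questions need distances, and they need a reference. In the reactant, the computation finds O4-C5 at 1.46 Å at the path's start and a C6-H6 distance of 1.09 Å in the path's first minimum. The saddle point shows 1.35 Å for O1-H6 and 2.12 Å for O4-C5 and 1.28 Å for C6-H6. The new bond to H6 comes out with O1-H6 measuring 0.98 Å at the path's product end.

A distance is one thing, but how much bonding does each of these contacts amount to? Here, the bond orders are Wiberg values, computed with GFN2-xTB. For the bonds to H6 and to C5, the calculation returns a bond order of 0.32 for O1-H6 in the transition state, a bond order of 0.51 for C6-H6 and a bond order of 0.24 for O4-C5. And what of the bonds between heavier atoms, whose drawn order differs between the two sides? This structure has a bond order of 1.33 for C2-O1, a bond order of 1.44 for C2-O4 and a bond order of 1.37 for C5-C6.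

Only now can the price be asked for, and that needs a convention. In what comes next, barriers start from the path's first minimum, as gas-phase free energy (298 K and 1 atm, low modes treated after Grimme). Both geometries and energies come from OrbMol v2, a neural network potential. The potential mimics ωB97M-V in def2-TZVPD. A small network taught on like steps at the potential's target DFT level adjusted the electronic energies and left the geometries unchanged. How high, then, is the step? The computation finds a barrier of 37.5 kcal/mol. One item remains open, the balance between the two sides of the drawing, and for this step the figure is a reaction energy of 9.9 kcal/mol, from start to end of the path, with the products together as one complex. The path started from one initial conformer. The correction enters the electronic energy only, and the thermal terms are the potential's own.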